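The structures of `c1coc(/[CH:9]=[CH:1]/[CH:2]=[CH2:3])c1.O=C1C=CC(=O)[CH:6]=[C:8]1Br>>O=C1C=CC(=O)[C@H:6]2[CH2:3][CH:2]=[CH:1][C@@H:9](c3ccco3)[C@@:8]12Br` show a furan ring on C9, one end of the diene, while the other end, C3, is an unsubstituted methylene end. The partner is a six-membered ring with two carbonyl groups; its double bond C6-C8 has a bromine on C8 and a hydrogen on C6, and each of these two carbons stands next to a carbonyl carbon. As drawn, from left to right, this step is a Diels-Alder reaction. Two bonds form, C3-C6 and C9-C8, and the reacting atoms make a ring of six atoms in an endo transition state. C6-C8 drops to a single bond, as do C3-C2 and C1-C9, and C2-C1 rises to a double bond.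

How high is the barrier of this step? How far does the number move from one kind of energy to the next, and from which starting point is it counted? Energies are given in electronic energy at ωB97M-V/def2-TZVP//B3LYP-D3(BJ)/def2-SVP in the gas phase and a barrier is counted from the separated molecules, unless something else is named. On this convention the saddle point carries a 9.6 kcal/mol barrier at ωB97M-V/def2-TZVP//B3LYP-D3(BJ)/def2-SVP in the gas phase, in electronic energy, above the separated molecules. The first correction brings an 11.2 kcal/mol barrier at ωB97M-V/def2-TZVP//B3LYP-D3(BJ)/def2-SVP in the gas phase, in electronic energy with zero-point energy, above the separated molecules. The enthalpy of activation is the enthalpy difference between the transition state and the starting point, which adds the zero-point and thermal energy terms to the electronic energy difference. For this step the calculation places it as a 10.6 kcal/mol barrier at ωB97M-V/def2-TZVP//B3LYP-D3(BJ)/def2-SVP in the gas phase, in enthalpy, above the separated molecules. Passing to free energy, the same saddle point stands at a 25.4 kcal/mol barrier at ωB97M-V/def2-TZVP//B3LYP-D3(BJ)/def2-SVP in the gas phase, in free energy (harmonic, 1 atm), above the separated molecules. The treatment of the low modes gives a 26.3 kcal/mol barrier at ωB97M-V/def2-TZVP//B3LYP-D3(BJ)/def2-SVP in the gas phase, in free energy (low modes after Grimme, 1 atm), above the separated molecules. The other standard state comes next, with a 23.5 kcal/mol barrier at ωB97M-V/def2-TZVP//B3LYP-D3(BJ)/def2-SVP in the gas phase, in free energy (harmonic, 1 M), above the separated molecules and, for the treated low modes, a 24.4 kcal/mol barrier at ωB97M-V/def2-TZVP//B3LYP-D3(BJ)/def2-SVP in the gas phase, in free energy (low modes after Grimme, 1 M), above the separated molecules. The level of the geometries offers a shift of the same kind: at B3LYP-D3(BJ)/def2-SVP in the gas phase, free energy (harmonic, 1 atm) in place of electronic energy raises the barrier, counted from the separated molecules, by 15.8 kcal/mol.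

The two partners also form a complex at the reactant end of the path, and this minimum is a starting point of its own. Counted from it, the step has a 14.5 kcal/mol barrier at ωB97M-V/def2-TZVP//B3LYP-D3(BJ)/def2-SVP in the gas phase, in electronic energy, above the complex of the two partners. The free-energy count from that minimum yields a 17.2 kcal/mol barrier at ωB97M-V/def2-TZVP//B3LYP-D3(BJ)/def2-SVP in the gas phase, in free energy (harmonic, 1 atm), above the complex of the two partners. Counted from the complex of the two partners the barrier in electronic energy at B3LYP-D3(BJ)/def2-SVP in the gas phase is 9.6 kcal/mol higher than counted from the separated molecules. Keep basis-set superposition in mind: with a double-zeta basis, partners that sit close use each other's basis functions, so the complex and the saddle point both come out a few kcal/mol too low relative to the separated molecules.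

The step closes with a -26.6 kcal/mol reaction energy at B3LYP-D3(BJ)/def2-SVP in the gas phase, in electronic energy, between the minima at the two ends of the path. The step also has a -35.4 kcal/mol reaction energy at ωB97M-V/def2-TZVP//B3LYP-D3(BJ)/def2-SVP in the gas phase, in electronic energy, between the minima at the two ends of the path.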